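`Fc1ccc([N:7]=[N+:1]=[N-:3])cc1.C[C:9](C)=[CH2:2]>>C[C:9]1(C)[N:7](c2ccc(F)cc2)[N:1]=[N:3][CH2:2]1`

`C[N:7]=[N+:1]=[N-:3].C[C:9](C)=[CH2:2]>>C[N:7]1[N:1]=[N:3][CH2:2][C:9]1(C)C`

Read from left to right, both reactions drawn here are of one class: each is a 1,3-dipolar cycloaddition of an azide to an alkene.

Both members start from the same alkene, and in both an azide supplies a chain of three nitrogen atoms. The alkene has a methylene end, C2, double-bonded to C9, and C9 carries two methyl groups. In the azide, N1 stands in the middle of the chain with a formal positive charge, N3 stands at one end with a formal negative charge, and N7 stands at the other end and carries the substituent. In both members two bonds form, N7-C9 and N3-C2, joining the ends of the azide to the two alkene carbons. N7-N1 drops to a single bond, and C9-C2 drops to a single bond. Every pair of atoms joined in the reactants stays joined in the product, and no bond breaks. The one group that is changed is the substituent on N7: the 4-fluorophenyl member has a benzene ring there, with fluorine para to N7, and the methyl member has a methyl group. This group sits directly on N7, an atom of the new N7-C9 bond. Each product is a neutral triazoline, a five-membered ring of C9, N7, N1, N3 and C2, drawn with a double bond between N1 and N3. In the ring, C9 bears the two methyl groups, C2 is a methylene, and N7 keeps its substituent.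

No structure is optimised anew for the other kind of energy: geometries and harmonic frequencies are those of B3LYP-D3(BJ)/def2-SVP; a barrier means, for both members, the height above the separated molecules; two barriers that lie 1.0 kcal/mol or less apart count as too close to call; the numbers compared are barriers at B3LYP-D3(BJ)/def2-SVP in the gas phase; a free energy here means 298.15 K and an ideal gas at 1 atm for every molecule; the free energy, unlike the electronic energy, counts that two separate molecules give up free motion to reach one saddle point. The barriers in electronic energy are 13.4 kcal/mol for the 4-fluorophenyl member and 14.8 kcal/mol for the methyl member, a gap of 1.4 kcal/mol with the 4-fluorophenyl member as the lower. In free energy, the 4-fluorophenyl member has a barrier of 26.6 kcal/mol and the methyl member one of 27.9 kcal/mol; the gap is 1.3 kcal/mol, and the lower barrier is the 4-fluorophenyl member's. The 4-fluorophenyl member's barrier moves by +13.2 kcal/mol from electronic energy to free energy, the methyl member's by +13.1 kcal/mol; taken as the methyl member's barrier less the 4-fluorophenyl member's, the gap is +1.4 kcal/mol in electronic energy and +1.3 kcal/mol in free energy, a move of 0.1 kcal/mol. With 490 pairs of 505 reactions of this class counted, by size, the median move is 13.8 kcal/mol for a barrier and 0.5 kcal/mol for a gap, and eight gaps of ten move by 1.0 kcal/mol or less; among the 278 pairs with a called gap in electronic energy the order is the same in free energy for 222, the other way round for none and too close to call for 56; the count takes in this pair too. With a further pair of the class in view, the gap in electronic energy carries over to free energy as it is, within 1.0 kcal/mol in eight cases of ten; the barriers themselves move at least twice as far: 13.8 kcal/mol in the median against 0.5 kcal/mol; none of these numbers says how accurate the harmonic treatment is. Worked on this pair: a move of 0.1 kcal/mol, within the allowance of 1.0 kcal/mol; the pair's order holds: the 4-fluorophenyl member has the lower barrier in electronic energy and in free energy.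

How often such an estimate holds was counted on some computed cases of the class; for further cases it may hold less often.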